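In `CC(=O)Oc1ccccc1-[c:7]1[n:5][n:1][n:3](C)[n:6]1>>CC(=O)Oc1ccccc1[C:7]#[N+:6][N-:3]C.[N:5]#[N:1]` the bonds that have to break are C7-N5 and N3-N1. As drawn, from left to right, this step is a loss of dinitrogen from a 2-substituted tetrazole to a nitrile imine. No bond has to be made between atoms that start apart. The five-membered ring of the reactant runs C7, N5, N1, N3, N6 and back to C7, with one carbon and four nitrogens. N3 carries a methyl group, and N5, N1 and N6 carry no substituent. C7 carries a benzene ring, and the ring carbon next to that attachment carries an acetate ester through its oxygen. That ester consists of the oxygen on the benzene ring, a carbonyl carbon and a methyl group. Cutting C7-N5 and N3-N1 takes N5 and N1 out of the five-membered ring as a pair. This pair is dinitrogen, with N1-N5 drawn as a triple bond. The other product is an open chain that runs from the benzene ring through C7 and N6 to N3 and its methyl group. In this chain C7-N6 is drawn as a triple bond. N6 carries a formal positive charge and N3 a formal negative charge, while the reactant is drawn with no formal charges. Both products are neutral overall. The barriers told here are electronic energies, all at B3LYP-D3(BJ)/def2-SVP; every structure stays as optimised in the gas phase; a solvent model changes the energy alone; barriers are heights above the reactant at its lowest located minimum. This step's barrier is 43.7 kcal/mol in the gas phase and 45.0 kcal/mol in a conductor-like polarizable continuum model of toluene: a change of +1.3 kcal/mol. Taking the 274 counted steps of the class together, the same change of medium shifts the barrier by +1.7 kcal/mol in the median, and by +0.6 kcal/mol to +2.0 kcal/mol in eight of ten; this step, itself counted, lies within that span. Where a further step of this class comes in, the estimate of the barrier in the conductor-like model of toluene is the value in the gas phase plus 1.7 kcal/mol; the margin that goes with the estimate is 1.1 kcal/mol (so far does the span reach from its median); the margin is as wide as the shift scatters in the class and says nothing of a model's accuracy; with 1.1 kcal/mol of margin on 1.7 kcal/mol, eight cases of ten share the sign of the shift, while its size runs from +0.6 kcal/mol to +2.0 kcal/mol. Worked through for this step, 43.7 kcal/mol plus 1.7 kcal/mol equals 45.4 kcal/mol, and the calculation in the conductor-like model of toluene has 45.0 kcal/mol; the gap, 0.4 kcal/mol, lies inside the margin; with nothing added the gap would be 1.3 kcal/mol.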